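What barrier does the step `Fc1cccc([N:5]=[N+:4]=[N-:7])c1.CC(=O)[C:2]#[CH:1]>>CC(=O)[c:2]1[n:5](-c2cccc(F)c2)[n:4][n:7][cH:1]1` have, and how far does that number differ from one level of theory to the next?

Two bonds have to be made, N5-C2 and N7-C1, and the drawing shows none that is broken outright. N5 is the azide nitrogen that carries the fluorinated benzene ring, and C2 is the alkyne carbon that carries the acetyl group. N7 is the terminal nitrogen of the azide, and C1 is the alkyne carbon that carries hydrogen. The product is a five-membered ring of three nitrogens and two carbons, with the aryl group on one nitrogen and the acetyl group on the neighbouring carbon.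

As drawn, from left to right, this step is a 1,3-dipolar cycloaddition of an azide to an alkyne.

The saddle point of this step and the minima on both sides were optimised at B3LYP-D3(BJ)/def2-SVP in gas phase, and each other level is a single point on those geometries. Here the level is B3LYP-D3(BJ)/def2-SVP in the gas phase, energies are told in electronic energy and a barrier is measured from the separated molecules, save where something else is named.

Three things are open. What does the dispersion term do to the barrier? What does each of the other levels do to it? And how high is the barrier at each level, with what reaction energy beside it?

Start with the dispersion term: at B3LYP-D3(BJ)/def2-SVP, in electronic energy, the D3(BJ) dispersion term lowers the barrier, counted from the separated molecules, by 7.7 kcal/mol. Next the basis set: from B3LYP-D3(BJ)/def2-SVP to B3LYP-D3(BJ)/def2-TZVP//B3LYP-D3(BJ)/def2-SVP the barrier, counted from the separated molecules, rises by 3.5 kcal/mol; both barriers are in electronic energy in the gas phase. A change of both functional and basis set comes after that: from B3LYP-D3(BJ)/def2-SVP to M06-2X/6-311+G(d,p)//B3LYP-D3(BJ)/def2-SVP the barrier, counted from the separated molecules, rises by 5.9 kcal/mol; both barriers are in electronic energy in the gas phase. Then a change of functional alone, with the basis set kept: from B3LYP-D3(BJ)/def2-SVP to PBE0-D3(BJ)/def2-SVP//B3LYP-D3(BJ)/def2-SVP the barrier, counted from the separated molecules, moves by 0.1 kcal/mol: the two values count as about the same; both barriers are in electronic energy in the gas phase. Functional and basis set are both different again in the final case: from B3LYP-D3(BJ)/def2-SVP to ωB97X-D/def2-TZVP//B3LYP-D3(BJ)/def2-SVP the barrier, counted from the separated molecules, rises by 8.0 kcal/mol; both barriers are in electronic energy in the gas phase.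

Now the barriers themselves, level by level in that order. On the geometries optimised at B3LYP-D3(BJ)/def2-SVP, the saddle point's and those of the minima on both sides, the barrier in electronic energy above the separated molecules in the gas phase comes to 10.6 kcal/mol at B3LYP-D3(BJ)/def2-SVP, 18.3 kcal/mol at B3LYP/def2-SVP, 14.1 kcal/mol at B3LYP-D3(BJ)/def2-TZVP, 16.5 kcal/mol at M06-2X/6-311+G(d,p), 10.5 kcal/mol at PBE0-D3(BJ)/def2-SVP and 18.6 kcal/mol at ωB97X-D/def2-TZVP.

The reaction energies remain, in the same order of levels. The calculation assigns the step a reaction energy of -72.7 kcal/mol between the separate, relaxed molecules of the two sides, in electronic energy at B3LYP-D3(BJ)/def2-SVP in the gas phase. Beside it stands a reaction energy of -65.7 kcal/mol between the separate, relaxed molecules of the two sides, in electronic energy at B3LYP/def2-SVP//B3LYP-D3(BJ)/def2-SVP in the gas phase. Then comes a reaction energy of -64.7 kcal/mol between the separate, relaxed molecules of the two sides, in electronic energy at B3LYP-D3(BJ)/def2-TZVP//B3LYP-D3(BJ)/def2-SVP in the gas phase. The next value is a reaction energy of -71.9 kcal/mol between the separate, relaxed molecules of the two sides, in electronic energy at M06-2X/6-311+G(d,p)//B3LYP-D3(BJ)/def2-SVP in the gas phase. After that stands a reaction energy of -81.5 kcal/mol between the separate, relaxed molecules of the two sides, in electronic energy at PBE0-D3(BJ)/def2-SVP//B3LYP-D3(BJ)/def2-SVP in the gas phase. The final value is a reaction energy of -71.3 kcal/mol between the separate, relaxed molecules of the two sides, in electronic energy at ωB97X-D/def2-TZVP//B3LYP-D3(BJ)/def2-SVP in the gas phase.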